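On the board we have `[Cl-:2].C[N+:4](C)(C)[CH2:5]c1ccc(C#N)cc1>>N#Cc1ccc([CH2:5][Cl:2])cc1.C[N:4](C)C`. The forecaster reasoned that an anion and a cation would become two neutral molecules here. As drawn, from left to right, this step is a bimolecular nucleophilic substitution at an onium salt by an anion. Let us fix the names: partner A is `[Cl-:2]`, which bears Cl2, and partner B is `C[N+:4](C)(C)[CH2:5]c1ccc(C#N)cc1`, which bears N4 and C5. The drawing tells us the rest of what we can read for free. C5 is joined to N4 and to a benzene ring, and that ring bears a cyano group at the para position. N4 carries three methyl groups and the positive charge. Cl2-C5 forms and C5-N4 breaks.

We follow the forecaster's thinking a little further. It reasoned that the polar medium should strongly stabilise the separated ions, and it expected the overall step to be uphill in electronic energy. The forecaster concluded that the transition state should be late. It expected C5-N4 to be stretched and Cl2-C5 to remain long beside a normal carbon-chlorine bond. The forecaster guessed that Cl2-C5 would be the longer of the two because the chlorine atom would be the larger. For the barrier, the forecaster thought the benzylic position should help. It reasoned that the ring could accommodate positive charge building at C5. It expected the cyano group to make C5 more electrophilic toward chloride. A neutral leaving group should be a reasonable one, but breaking the bond to the quaternary nitrogen should still cost energy. The forecaster expected chloride to give up continuum stabilisation on entering the transition state. It weighed these points and named an expected height above the separated ions.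

Now we turn to the calculation and take one question at a time. The path has a single stage. We begin with the bond that breaks, and the optimised structures start us at C5-N4 at 1.53 Å at the reactant end of the path. Next comes C5-N4 at 2.37 Å at the transition state. The forecast of 2.20 Å for C5-N4 is 0.17 Å shorter than the calculated value. On the incoming side the optimised structure has Cl2-C5 at 2.27 Å, and the forecast of 2.40 Å for Cl2-C5 is 0.13 Å longer than the calculated value and counts as a hit. The guess that Cl2-C5 would be longer than C5-N4 at the transition state, however, does not hold. We write beside these an angle Cl2-C5-N4 of 165° at the transition state. The product side of the board gets Cl2-C5 at 1.86 Å at the product end of the path.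

Lengths alone leave us short of a measure of bonding, so we turn to bond orders, and the bond orders are of Wiberg's kind, in the IAO basis, at B3LYP-D3(BJ)/ma-def2-SVP (with p functions on hydrogen). The calculation has a bond order of 0.50 for Cl2-C5 at the transition state and a bond order of 0.23 for C5-N4. Cl2-C5 has covered 54% of the way to its product bond order, and C5-N4 has covered 76% of the way to its product bond order. The two forming and breaking bonds have made 65% of their change in bond order on average, and we note a synchronicity of 0.84 at the transition state. On the position of the saddle point along the path, the blind forecast that the transition state would be late holds: the saddle point is late.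

We can now put energies on the board: the level is ωB97M-V/def2-TZVP//B3LYP-D3(BJ)/ma-def2-SVP (with p functions on hydrogen) in a conductor-like polarizable continuum model of acetonitrile, the energies are given in electronic energy and a barrier is counted from the separated molecules, unless something else is named; the geometries were optimised in that medium too. For the overall step we write a reaction energy of 18.8 kcal/mol at ωB97M-V/def2-TZVP//B3LYP-D3(BJ)/ma-def2-SVP (with p functions on hydrogen) in a conductor-like polarizable continuum model of acetonitrile, in electronic energy, between the separate, relaxed molecules of the two sides.

What about the orbitals of the two partners? Partner A offers the HOMO of partner A at -6.7 eV at B3LYP-D3(BJ)/ma-def2-SVP (with p functions on hydrogen) and the LUMO of partner A at 1.3 eV at B3LYP-D3(BJ)/ma-def2-SVP (with p functions on hydrogen). Partner B has the HOMO of partner B at -7.8 eV at B3LYP-D3(BJ)/ma-def2-SVP (with p functions on hydrogen) and the LUMO of partner B at -2.2 eV at B3LYP-D3(BJ)/ma-def2-SVP (with p functions on hydrogen). The gap from the HOMO of partner B to the LUMO of partner A at B3LYP-D3(BJ)/ma-def2-SVP (with p functions on hydrogen), 9.1 eV, is larger than the gap from the HOMO of partner A to the LUMO of partner B at B3LYP-D3(BJ)/ma-def2-SVP (with p functions on hydrogen), 4.5 eV.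

Next we split the climb into distortion and interaction. The 0.0 kcal/mol of electronic energy to distort partner A, the 42.2 kcal/mol of electronic energy to distort partner B and the electronic interaction energy of -14.6 kcal/mol between them add up to the barrier of 27.6 kcal/mol in electronic energy above the separated molecules at B3LYP-D3(BJ)/ma-def2-SVP (with p functions on hydrogen) in a conductor-like polarizable continuum model of acetonitrile.

The height of the barrier is our remaining question, and we take it across the functionals. Keeping the structures of the saddle point and of the minima on both sides as B3LYP-D3(BJ)/ma-def2-SVP (with p functions on hydrogen) gave them, the barrier in electronic energy above the separated molecules in a conductor-like polarizable continuum model of acetonitrile is 27.6 kcal/mol at B3LYP-D3(BJ)/ma-def2-SVP (with p functions on hydrogen), 30.7 kcal/mol at M06-2X/def2-TZVP, 25.8 kcal/mol at PBE0-D3(BJ)/def2-TZVP, 30.5 kcal/mol at ωB97X-D/def2-TZVP and 28.6 kcal/mol at ωB97M-V/def2-TZVP. For this barrier, the blind forecast of 24.0 kcal/mol for the barrier in electronic energy above the separated molecules at ωB97M-V/def2-TZVP//B3LYP-D3(BJ)/ma-def2-SVP (with p functions on hydrogen) in a conductor-like polarizable continuum model of acetonitrile lies 4.6 kcal/mol under the calculated value.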